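Notes to self on the nitrile insertion, starting from what is drawn. The first partner is `C[C:9]#[N:1]`: a methyl group on C9, and C9 triply bonded to N1, which carries nothing else. The second partner is `C=[N:4][C:7](=C)C`: N4 is doubly bonded to a terminal methylene on one side and singly bonded to C7 on the other. C7 itself bears a methyl group and a methylene through a double bond. The product is `C=[N:4]/[C:9](C)=[N:1]\[C:7](=C)C`. Here C9 and N1 stand between N4 and C7, so the nitrile unit has been slotted into what used to be the link from nitrogen to the alkenyl carbon.

Bookkeeping of bonds. N4-C9 forms. C7-N1 forms. C7-N4 breaks. C9-N1 drops to a double bond as drawn. The reacting atoms N4, C9, N1 and C7 form a ring of four atoms at the transition state.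

Questions to carry along the path. Do the two new bonds change at one pace, or is there an order between them? Where on the path does the transition state lie? How high is the barrier?

Conventions, so that I do not have to look them up again: bond orders are Wiberg bond orders in the IAO basis and charges are IAO charges. And for the energies: barriers are counted from the complex of the two partners; unless something else is named they are given in electronic energy, in the gas phase, at B3LYP-D3(BJ)/def2-SVP.

Start at the reactant end of the stretch and look at the four ring atoms there, that is, how close C9 stands to N4, how close N1 stands to C7, and what the link between C7 and N4 looks like. 1% into the stretch of the path in which the bonds change, the electronic energy at B3LYP-D3(BJ)/def2-SVP in the gas phase stands at 23.8 kcal/mol above the complex of the two partners; N4-C9 is 2.10 Å long (bond order 0.14), C7-N1 is 2.60 Å long (0.01), C7-N4 is 1.42 Å long (1.04).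

Next thing to look at is the middle of the stretch, with the same three bonds and the energy side by side. 50% into that stretch the energy stands at 62.7 kcal/mol; N4-C9 is 1.47 Å long (bond order 0.90), C7-N1 is 1.96 Å long (0.35), C7-N4 is 1.56 Å long (0.82).

Now the question of order for the two new bonds. In the calculation, along the path C7-N1 lags behind N4-C9. Each bond also has a midpoint of its own: N4-C9 reaches half of its change at 26% of the stretch of the path in which the bonds change, and C7-N1 reaches half of its change at 59% of that stretch.

Where is the top? As computed, the transition state comes at 58% of that stretch. On the overall shape, the path runs in one stage.

That leaves the height. The top of this path corresponds to a barrier of 64.4 kcal/mol in electronic energy above the complex of the two partners at B3LYP-D3(BJ)/def2-SVP in the gas phase. Single points on the same geometries give a barrier of 68.6 kcal/mol in electronic energy above the complex of the two partners at ωB97M-V/def2-TZVP//B3LYP-D3(BJ)/def2-SVP in the gas phase.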